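How does this step run, bond by bond, in `CO/[CH:7]=[CH:8]/[CH:2]=[CH2:9].O=[N+]([O-])[C:3]1=[CH:5]CCC1>>CO[C@@H:7]1[CH:8]=[CH:2][CH2:9][C@@H:5]2CCC[C@:3]12[N+](=O)[O-]`?

Let us begin with what the drawing shows. C7 carries a methoxy group, and C3 carries a nitro group. C9 is a methylene end with no substituent, and C5 carries one hydrogen and sits beside C3 in a five-membered ring. As drawn, from left to right, this step is a Diels-Alder reaction. The ring that holds the reacting double bond sits under the diene's two inner atoms, and the group on that ring's reacting carbon points away from them. Here partner A is `[CH2:9]=[CH:2]/[CH:8]=[CH:7]/OC`, which bears C2, C7, C8 and C9, and partner B is `O=[N+]([O-])[C:3]1=[CH:5]CCC1`, which bears C3 and C5.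

Now the bonds. Two bonds form, C9-C5 and C7-C3. C9-C2, C8-C7 and C5-C3 each drop to a single bond, and C2-C8 rises to a double bond. Two questions are open. Do the two new bonds grow in step, or does one run ahead? And where between reactants and product does the transition state lie?

Answering them needs a scale for bonds, and here the bond orders are of Wiberg's kind, in the IAO basis and the charges are IAO charges, at B3LYP-D3(BJ)/def2-SVP. The optimised structure has lengths of 2.04 Å for C9-C5 and 2.72 Å for C7-C3 at the transition state. Its bond orders show C9-C5 with a bond order of 0.47 and C7-C3 with a bond order of 0.13. As for progress, C9-C5 stands at 46% of its change in bond order, and C7-C3 stands at 13% of its change in bond order. Along the path C9-C5 changes before C7-C3. For the path as a whole, the path runs in one stage, and the transition state is early.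

Which partner gives electrons to the other? Compare the two frontier pairings: in the calculation, the gap from the HOMO of partner B to the LUMO of partner A at B3LYP-D3(BJ)/def2-SVP, 7.1 eV, is larger than the gap from the HOMO of partner A to the LUMO of partner B at B3LYP-D3(BJ)/def2-SVP, 3.3 eV.

Now the energies. What follows is electronic energy at ωB97M-V/def2-TZVP on geometries from B3LYP-D3(BJ)/def2-SVP in the gas phase, with each barrier counted from the separated molecules, wherever nothing else is named. What does it cost to bend each partner into shape? Here the electronic distortion energy of partner B at B3LYP-D3(BJ)/def2-SVP in the gas phase, 12.3 kcal/mol, is smaller than that of partner A, 16.6 kcal/mol. How high is the climb to the transition state? It comes out as a barrier of 12.9 kcal/mol at ωB97M-V/def2-TZVP//B3LYP-D3(BJ)/def2-SVP in the gas phase, in electronic energy, above the separated molecules. And where does the step end? The calculation closes it with a -43.3 kcal/mol reaction energy at ωB97M-V/def2-TZVP//B3LYP-D3(BJ)/def2-SVP in the gas phase, in electronic energy, between the separate, relaxed molecules of the two sides.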